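Which bonds have to change in `C/[N+:8]([CH2-:4])=[CH:1]\C.C[C:3]#[C:9]Br>>C[N:8]1[CH2:4][C:9](Br)=[C:3](C)[C@@H:1]1C`, and how high is the barrier for that step?

Start with what has to be made: C1-C3 and C4-C9 form, two new bonds. C1-N8 drops to a single bond. C3-C9 is a triple bond in the reactant and a double bond in the product. No bond breaks as drawn: each pair of atoms joined on the left stays joined on the right. C4-N8 is drawn as a single bond on both sides.

Now read the two reactants one at a time. In `C/[N+:8]([CH2-:4])=[CH:1]\C` the nitrogen N8 carries a methyl group and a formal plus charge. It also holds C4, a methylene end with a formal minus charge, and C1, a carbon with one hydrogen and a methyl group, joined to N8 by the double bond. The molecule is neutral overall. The reacting part is a chain of three atoms, C4, N8 and C1, with a carbon at each end. In `C[C:3]#[C:9]Br` the triple bond joins C3, which carries a methyl group, to C9, which carries the bromine. That supplies a pair of atoms for the two ends of the chain, and the drawn product says which end meets which: C1 is bonded to the methyl-bearing C3, and C4 to the bromine-bearing C9.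

In the product `C[C:3]1=[C:9](Br)[CH2:4][N:8](C)[C@H:1]1C` the chain and the pair have closed: N8, C4, C9, C3 and C1 run round a ring, and the double bond stands between C3 and C9. The formal charges on N8 and C4 are gone, and N8 keeps its methyl group. C1 now has four different groups, hydrogen, methyl, N8 and C3, and the product is drawn with one defined configuration there. At the saddle point the reacting atoms form a ring of five atoms.

Energies are electronic, at B3LYP-D3(BJ)/def2-SVP; the barrier is counted from the complex of the two partners; each number in a solvent rests on single points at the gas-phase geometries and is set against the gas phase; 0.5 kcal/mol or less counts as about the same. For this step the calculation finds a barrier of 2.5 kcal/mol in the gas phase. For acetonitrile, the conductor-like model lowers the barrier by 0.1 kcal/mol; SMD lowers it by 0.6 kcal/mol: the first counts as about the same as in the gas phase. For toluene, the conductor-like model leaves the barrier unchanged to the tenth of a kcal/mol; SMD lowers it by 0.6 kcal/mol: the first counts as about the same as in the gas phase. Acetonitrile and toluene leave the barrier about where the other does, 0.1 kcal/mol apart, both in the conductor-like model. The charges are IAO charges. As drawn, the labelled atoms are C1, the methyl-bearing carbon of the double bond to nitrogen, C4, the methylene end, N8, the nitrogen between them, C3, the methyl-bearing carbon of the triple bond, and C9, the bromine-bearing one; at these atoms C1-C3 and C4-C9 form, C1-N8 drops to a single bond, and C3-C9 passes from triple to double. Signs aside, the labelled atoms bear about as much charge at the transition state as at the reactant end of the path. In every 100 steps computed alike whose labelled atoms bear about as much charge, signs aside, at the transition state, acetonitrile in the conductor-like model lowers the barrier in 51, raises it in 16 and leaves it about the same in 33: this step belongs to the 33 with about the same barrier; in SMD acetonitrile lowers this step's barrier.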